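As someone who makes rings for a living, I read the drawing first. Start at the reactant end of the path, with the open chain `COC(OC)[C:4]#[N+:9][C-:2](C)[CH:7]=[CH2:1]`. C4 carries a carbon with two methoxy groups and is triple-bonded to N9, which bears the plus charge. N9 is joined to C2, which bears the minus charge and a methyl group. C2 is also joined to C7, and C7 is double-bonded to the methylene end C1. The whole change as drawn is `COC(OC)[C:4]#[N+:9][C-:2](C)[CH:7]=[CH2:1]>>COC(OC)[C:4]1=[N:9][C:2](C)=[CH:7][CH2:1]1`.

The step drawn here, read from left to right, is a 1,5-electrocyclisation of a C-vinyl nitrile ylide.

Now compare the two sides atom by atom. C4-C1 is the new bond, and it joins C4 to the methylene end. No bond is drawn as breaking. C2-C7 rises to a double bond, C7-C1 drops to a single bond and C4-N9 drops from a triple to a double bond. The right-hand structure holds a five-membered ring and carries no formal charges. Going round that ring from the nitrogen gives N9, C2, C7, C1, C4 and back to N9. The methyl group stays on C2, and the carbon with the two methoxy groups stays on C4.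

Two things I want to know before I plan anything around this closure: how high the climb is, and where on the path the transition state lies. For the numbers that come, unless something else is named, an energy here is an electronic energy at B3LYP-D3(BJ)/def2-SVP in the gas phase and a barrier is counted from the minimum at the reactant end of the path. The bond orders are of Wiberg's kind, in the IAO basis and the charges are IAO charges.

The bond to watch is C4-C1: 26% of the way along the stretch of the path in which the bonds change, the electronic energy at B3LYP-D3(BJ)/def2-SVP in the gas phase lies 10.6 kcal/mol above the minimum at the reactant end of the path; C4-C1 measures 2.57 Å (bond order 0.22).

Where does the transition state lie? 36% of the stretch of the path in which the bonds change lies before the transition state.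

How high is it? The climb comes out as an 11.3 kcal/mol barrier at B3LYP-D3(BJ)/def2-SVP in the gas phase, in electronic energy, above the minimum at the reactant end of the path; right beside it stands a 9.7 kcal/mol barrier at ωB97M-V/def2-TZVP//B3LYP-D3(BJ)/def2-SVP in the gas phase, in electronic energy, above the minimum at the reactant end of the path.

How far has the new bond come at that transition state? At the transition state the forming bond stands at 25% of its change in bond order; under 40% counts as early and over 60% as late, so it is early; the per cent of the stretch measures something else, the place on the way. The path runs in one stage.

And where on the path has C4-C1 made half of its change? C4-C1 has made half of its change by 55% of the stretch of the path in which the bonds change.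

Stay with C4-C1: 74% of the way along the stretch of the path in which the bonds change, the electronic energy at B3LYP-D3(BJ)/def2-SVP in the gas phase lies 5.6 kcal/mol below the minimum at the reactant end of the path; C4-C1 measures 1.96 Å (bond order 0.78).

The path goes on beyond the point at 74% of that stretch: the energy there is still 37.9 kcal/mol above the minimum at the product end of the path. For the whole step the calculation finds a -43.5 kcal/mol reaction energy at B3LYP-D3(BJ)/def2-SVP in the gas phase, in electronic energy, between the minima at the two ends of the path. With the geometries unchanged, a better level, ωB97M-V/def2-TZVP, gives this step a reaction energy of -51.4 kcal/mol.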